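Student: In `C[N:7](C)[C@@H:1](C)[CH2:4][O:2]N>>C[N:7](C)[CH2:4][C@@H:1](C)[O:2]N`, which bonds change, and how high is the barrier of that step?

Tutor: Start with the groups around the reacting atoms. C1 carries a methyl group, a hydrogen and N7, the nitrogen of a dimethylamino group. Its neighbour C4 is a methylene carbon that carries O2, and O2 is bonded on to a terminal amino nitrogen with two hydrogens. The steps of one class all share one pattern of changing bonds between the same elements; in this step a carbon-nitrogen bond forms, a carbon-oxygen bond forms, a carbon-nitrogen bond breaks and a carbon-oxygen bond breaks; the members are steps that start from one molecule, taken from two public data sets and computed anew. In the steps of one class the same bonds change and the same ones share an atom; the members have at most 9 non-hydrogen atoms.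

The reactant `C[C@@H:1]([CH2:4][O:2]N)[N:7](C)C` is an open-chain alkoxyamine with a tertiary amine on the neighbouring carbon; it has no ring and no formal charge, and C1 is its stereocentre. N7 has three carbon neighbours, two methyl carbons and C1, while O2 has two neighbours, C4 and the terminal nitrogen. Four atoms react: the carbons C1 and C4, the nitrogen N7 and the oxygen O2. The bond C1-N7 breaks, and the bond C4-O2 breaks. The bond C4-N7 forms, and the bond C1-O2 forms, all in the same step. At the saddle point C1, C4, N7 and O2 form a ring of four atoms. The product `C[C@H:1]([CH2:4][N:7](C)C)[O:2]N` is new in its two bonds: C4 now bears the dimethylamino nitrogen, and C1 now bears the oxygen of the alkoxyamine.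

The two barriers told here count from the minimum at the reactant end of the path; in this class one molecule passes through the saddle point; all at B3LYP-D3(BJ)/def2-SVP, geometries and harmonic frequencies too, as an ideal gas at 298.15 K and 1 atm. To reach a free energy of activation the electronic barrier is corrected for zero-point energy, for thermal enthalpy and, through minus the temperature times its change, for entropy. A correction of -3.4 kcal/mol leads from this step's barrier of 79.3 kcal/mol in electronic energy to 75.9 kcal/mol in free energy. The entropy term alone comes to -0.1 kcal/mol: a single molecule keeps its translation and nearly all its rotation on the way to the saddle point. Counted over 104 of the class's steps, the correction has a median of -4.1 kcal/mol; the middle four fifths reach from -5.5 kcal/mol to -2.4 kcal/mol; the step told here lies inside that range. Taking 4.1 kcal/mol off the electronic barrier of each of these steps gave the one in free energy to within 1.7 kcal/mol in at least four cases in five: the margin to keep. The rule's answer for this step is 75.2 kcal/mol, the calculated barrier 75.9 kcal/mol; they part by 0.7 kcal/mol: inside the margin.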